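`[Pd+:2]<-1<-2(<-[CH:6](C#N)=[CH2:1]2)([c:4]2cc(ccc2F)OCn2nc(cc2)C(Nc2ccncc2)=O)<-[P:5](C)(CC[P:3]1(C)C)C`

The organic partners sit together on Pd2: an alkene carrying a cyano group on C6, held side-on through C1 and C6, and an aryl ring bonded through C4, with a fluorine on the neighbouring ring carbon and an ether arm leading to a pyrazole and a pyridyl amide. Here is the step: `[Pd+:2]<-1<-2(<-[CH:6](C#N)=[CH2:1]2)([c:4]2cc(ccc2F)OCn2nc(cc2)C(Nc2ccncc2)=O)<-[P:5](C)(CC[P:3]1(C)C)C>>[Pd+:2]<-1<-2<-3([C@@H:6](C#N)[CH2:1][c:4]24c(ccc(OCn2ccc(C(=O)Nc5ccncc5)n2)[cH]43)F)<-[P:5](C)(CC[P:3]1(C)C)C`. The step is an insertion of an alkene into a bond between cationic palladium and an aryl carbon. In the drawing C4-C1 forms while Pd2-C1 breaks, Pd2-C4 loosens, C6-C1 drops from a double to a single bond and Pd2-C6 turns from a dative into a sigma bond. The neural network potential OrbMol v2 supplied both energies and geometries. The ligands of Pd2 at the start include bis(dimethylphosphino)ethane. At the start C4 stands across Pd2 from P5, at the end C6 from P3; forms with the ligands rearranged were not examined. The alkene starts in the plane of the other ligands, so no turn from an upright form is in the barrier. At the end the ring that moved is held side-on by Pd2, through C4 and a neighbouring carbon, drawn as two arrows. The system is a singly charged cation, computed without a counterion.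

The forecaster was given the drawing, the kind of step, the method and a note on the starting form, but no number. The forecaster read the chelating phosphine as small and electron-rich, a tight clamp holding the aryl group and the alkene side by side, with little reorganisation needed before migration. It took the phosphorus opposite the alkene as weakening the metal's back-donation and helping to activate the alkene. It expected the aryl group to move through its ipso carbon to the unsubstituted end of the alkene, leaving the metal on the stabilised carbon with the cyano group, while the new bond formed at the less hindered end. An electron-poor alkene on a cationic metal seemed a good acceptor, which pulled the barrier down, while the fluorine made the aryl group a little less nucleophilic and added some crowding, which pushed it up a little. It judged that the distant ether and amide arm hardly counted. The forecaster pictured a fairly early saddle point, with the aryl carbon stretched only a little from the metal, since the pi system of the ring stayed attached. The forecaster reasoned that trading a pi bond for a carbon-carbon sigma bond, with the arene partly refilling the vacant site, was strongly downhill.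

Now the calculated structures. C4-C1 moves from 2.70 Å in the reactant form to 2.02 Å at the transition state and to 1.52 Å in the product form. The guess for C4-C1 at the saddle, 2.00 Å, came out 0.02 Å too short. In the reactant form Pd2-C4 is 2.06 Å, at the transition state 2.13 Å. For Pd2-C4 at the saddle the forecast stood at 2.10 Å, 0.03 Å too short. Pd2-C1 is 2.33 Å in the transition state, against 2.34 Å in the reactant form and 2.74 Å in the product form. Pd2-C6 is 2.14 Å in the transition state and 2.09 Å in the product form. C6-C1 is 1.43 Å in the transition structure, against 1.36 Å in the reactant form and 1.54 Å in the product form. Pd2-P3 measures 2.29 Å at the saddle, against 2.26 Å in the reactant form and 2.35 Å in the product form. Pd2-P5 moves from 2.35 Å through 2.29 Å at the saddle point to 2.23 Å. OrbMol v2 approximates ωB97M-V/def2-TZVPD; a small network taught at that level on like steps corrected the electronic energies. The angle P5-Pd2-P3 is 85° in the reactant form, 85° at the transition state and 86° in the product form. The scale is gas-phase electronic energy, from the starting minimum, save where noted. The step has an 8.5 kcal/mol barrier in electronic energy. A single initial conformer stands behind the barrier. On the barrier in electronic energy the forecaster offered 14.0 kcal/mol, which is 5.5 kcal/mol too high. The calculation returns 9.2 kcal/mol as the free energy of activation at 298 K and one atmosphere (low modes treated after Grimme). Thermal terms were taken from the uncorrected potential. The end lies 19.3 kcal/mol below the start in electronic energy. The guess for end minus start in electronic energy, -18.0 kcal/mol, turned out 1.3 kcal/mol too high. In free energy at 298 K, end minus start is -17.6 kcal/mol. The product form faces a return barrier of 27.8 kcal/mol in electronic energy.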